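The first thought on seeing `c12n(C(NCCCCc3ccccc3)=O)c(oc2CC[N:5](C1)C)=O.c1c(ccc([CH2:7][Br:3])c1)F>>C[N@@+:5]1([CH2:7]c2ccc(F)cc2)CCc2oc(=O)n(C(=O)NCCCCc3ccccc3)c2C1.[Br-:3]` concerns charge: two neutral molecules on the left, a cation and a bromide anion on the right. The step is an SN2 attack on an alkyl halide by a tertiary amine. The substrate is built on a six-membered ring fused to a five-membered ring. N5 bears a methyl group and two ring carbons. In the fluorobenzyl bromide, C7 bears Br3 and a fluorinated benzene ring. N5-C7 forms and C7-Br3 breaks. In the product N5 bears four carbons and a positive charge.

The forecaster reasoned that nothing around the molecules would stabilise this separation of charge, and that the transition state would have to build its large dipole unaided. It reasoned that this would raise the barrier and push the saddle point towards the product side. It thought the benzylic position should help and that bromide would be a good leaving group. It judged that the attached ring would make N5 a somewhat weaker nucleophile than a simple trialkylamine. It argued that the long phenylbutyl chain and the two aromatic systems could lower the electronic energy through dispersion contact. It reasoned that bringing two molecules together would cost free energy through lost translational and rotational entropy, and that this cost would stand on top of the electronic barrier.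

For the geometry, the forecaster pictured a late saddle point. C7-Br3 should be stretched by substantial ionisation, and N5-C7 should be well developed but clearly longer than its final length.

The origin of both geometries and energies is a neural network potential named OrbMol v2. Throughout, numbers mean gas-phase free energy (1 atm, 298 K, low modes after Grimme), measured from the separated molecules, except where stated. The calculation returns a barrier of 36.2 kcal/mol. The blind guess of 24.0 kcal/mol for the barrier lies 12.2 kcal/mol under the calculated value. The path was traced from a single starting conformer.

Now the geometry of the reacting centre. The three reacting atoms show an angle N5-C7-Br3 of 161° in the transition state. In what comes next, Wiberg bond orders and charges were taken from GFN2-xTB. Between these atoms the computed structure shows a bond order of 0.35 for N5-C7 at the transition state beside a bond order of 0.45 for C7-Br3.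

Two lengths frame the question of distance: a C7-Br3 distance of 1.96 Å in the path's first minimum and an N5-C7 distance of 1.53 Å at the product end of the path. At N5 the computed structure shows N5-C7 at 1.96 Å in the transition structure. The forecast of 2.08 Å for N5-C7 is 0.12 Å longer than the calculated value. The leaving bromide comes next, with a C7-Br3 distance of 2.59 Å at the transition state. The forecast of 2.50 Å for C7-Br3 is 0.09 Å shorter than the calculated value. The potential was built to copy ωB97M-V in def2-TZVPD.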